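`c1ccc([N-:2][N+:8]#[CH:5])cc1.CO[C:1](C)=[CH2:3]`

What does "the barrier" mean for the step below, where one saddle point can be quoted as several correct numbers?

The ring in which the bonds change holds five atoms, N2, N8, C5, C3 and C1, in the reaction `c1ccc([N-:2][N+:8]#[CH:5])cc1.CO[C:1](C)=[CH2:3]>>CO[C@:1]1(C)[N:2](c2ccccc2)[N:8]=[CH:5][CH2:3]1`. In the first partner N2 bears the phenyl group and a negative formal charge, N8 bears a positive formal charge, and a triple bond joins N8 to C5. In the second partner C1 bears a methoxy group and a methyl group, and a double bond joins it to the methylene end C3. Two bonds form, C5-C3 and N2-C1. C3-C1 drops to a single bond, and the product shows C5-N8 as a double bond. In the ring of the product, C3 is a methylene carbon between C1 and C5, and N2 stands between C1 and N8.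

As drawn, from left to right, this step is a 1,3-dipolar cycloaddition of a nitrile imine to an alkene.

A barrier is a difference, and it needs a zero as well as a saddle point. From where is it counted, how far apart do the possible zeros lie, and what does each level of theory make of the same structures? Where does the step end?

What follows is electronic energy at ωB97M-V/def2-TZVP on geometries from B3LYP-D3(BJ)/def2-SVP in the gas phase, with each barrier counted from the separated molecules, wherever nothing else is named. The calculation gives this step a barrier of 7.7 kcal/mol in electronic energy above the separated molecules at ωB97M-V/def2-TZVP//B3LYP-D3(BJ)/def2-SVP in the gas phase.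

The two partners also form a complex, a minimum at the reactant end of the path, and that minimum is a second zero. The same saddle point, seen from there, has a barrier of 13.5 kcal/mol in electronic energy above the complex of the two partners at ωB97M-V/def2-TZVP//B3LYP-D3(BJ)/def2-SVP in the gas phase. For the gap between the two zeros, counted from the complex of the two partners the barrier in electronic energy at B3LYP-D3(BJ)/def2-SVP in the gas phase is 7.5 kcal/mol higher than counted from the separated molecules. Keep basis-set superposition in mind: with a double-zeta basis, partners that sit close use each other's basis functions, so the complex and the saddle point both come out a few kcal/mol too low relative to the separated molecules.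

What happens when the structures stay fixed and the method of the energy changes? Side by side, on the geometries optimised at B3LYP-D3(BJ)/def2-SVP, the saddle point's and those of the minima on both sides, the barrier in electronic energy above the separated molecules in the gas phase comes to 2.7 kcal/mol at B3LYP-D3(BJ)/def2-SVP, 9.4 kcal/mol at B3LYP/6-31G(d), 9.2 kcal/mol at M06-2X/def2-TZVP, 2.9 kcal/mol at PBE0-D3(BJ)/def2-SVP and 7.7 kcal/mol at ωB97M-V/def2-TZVP.

How far does each of the other levels stand from the level of the geometries? With B3LYP-D3(BJ)/def2-SVP as the reference, B3LYP/6-31G(d)//B3LYP-D3(BJ)/def2-SVP gives a barrier, counted from the separated molecules, that is 6.7 kcal/mol higher, in electronic energy in the gas phase. Next, with B3LYP-D3(BJ)/def2-SVP as the reference, M06-2X/def2-TZVP//B3LYP-D3(BJ)/def2-SVP gives a barrier, counted from the separated molecules, that is 6.5 kcal/mol higher, in electronic energy in the gas phase. Then comes the remaining comparison: with B3LYP-D3(BJ)/def2-SVP as the reference, PBE0-D3(BJ)/def2-SVP//B3LYP-D3(BJ)/def2-SVP moves the barrier, counted from the separated molecules, by no more than 0.2 kcal/mol, in electronic energy in the gas phase: the two values count as about the same.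

Where does the step lead once the ring has closed? The step has a reaction energy that comes to -61.9 kcal/mol in electronic energy between the minima at the two ends of the path at ωB97M-V/def2-TZVP//B3LYP-D3(BJ)/def2-SVP in the gas phase. The path also shows a reaction energy that comes to -55.4 kcal/mol in electronic energy between the minima at the two ends of the path at B3LYP-D3(BJ)/def2-SVP in the gas phase.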